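`C[S@:2]([CH2:8][C:9](Cl)=[CH2:7])=[N:4]C(=O)c1ccc(Cl)cc1`

Let us start with what is drawn on the board. Sulfur S2 carries a methyl group, a double bond to N4 and the methylene carbon C8. N4 carries an acyl group, a benzoyl group with a chlorine on its ring. C8 is bonded to C9, which bears a chlorine atom and a double bond to the methylene carbon C7.

We write the step out: `C[S@:2]([CH2:8][C:9](Cl)=[CH2:7])=[N:4]C(=O)c1ccc(Cl)cc1>>C[S:2][N:4](C(=O)c1ccc(Cl)cc1)[CH2:7][C:9](Cl)=[CH2:8]`.

As drawn, from left to right, this step is a [2,3] rearrangement of an allyl sulfilimine to an N-allyl sulfenamide.

Reading across the arrow, we see that C7-N4 forms and C8-S2 breaks. S2-N4 and C7-C9 drop to single bonds, and C9-C8 rises to a double bond.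

What should the groups do to the timing? The forecaster reasoned that the acyl group would pull the nitrogen lone pair into the carbonyl, so bond formation at C7 should be reluctant. It expected the chlorine on C9 and the charge developing at sulfur to stabilise partial charge on the allyl fragment. C8-S2 should therefore loosen while C7-N4 stays long, and the forecaster expected C8-S2 to change before C7-N4. Both changes should stay coupled in one continuous stage. The forecaster expected a transition state near the middle of the path, since the step should run downhill yet still need C8-S2 stretched before C7-N4 engages. The deactivated nitrogen should push the barrier up, and the forecaster reasoned that the downhill energy and a loose transition state would pull it down. From that balance the forecaster guessed a figure for the barrier.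

Now we walk the path. Energies are given in electronic energy at B3LYP-D3(BJ)/def2-SVP in the gas phase and a barrier is counted from the minimum at the reactant end of the path, unless something else is named. By bond order is meant the Wiberg bond order in the IAO basis. We watch C7-N4 and C8-S2: 4% into the stretch of the path in which the bonds change, the electronic energy at B3LYP-D3(BJ)/def2-SVP in the gas phase stands at 4.1 kcal/mol above the minimum at the reactant end of the path; C7-N4 is 2.78 Å long (bond order 0.04), C8-S2 is 1.97 Å long (0.76).

Where does the transition state lie? The transition state comes at 45% of the stretch of the path in which the bonds change. The blind forecast that the transition state would be central does not hold: judged by how far the bond changes have come, the transition state is early.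

How high is the climb to it? The calculation finds a barrier that comes to 21.5 kcal/mol in electronic energy above the minimum at the reactant end of the path at ωB97M-V/def2-TZVP//B3LYP-D3(BJ)/def2-SVP in the gas phase. Beside it stands a barrier that comes to 10.7 kcal/mol in electronic energy above the minimum at the reactant end of the path at B3LYP-D3(BJ)/def2-SVP in the gas phase. The blind forecast of 22.0 kcal/mol for the barrier in electronic energy above the minimum at the reactant end of the path at B3LYP-D3(BJ)/def2-SVP in the gas phase lies 11.3 kcal/mol over the calculated value.

Which changes ahead, C8-S2 or C7-N4? The blind forecast that C8-S2 would change before C7-N4 along the path holds: along the path C8-S2 changes before C7-N4. C8-S2 is half changed at 43% of the stretch of the path in which the bonds change, and C7-N4 is half changed at 62% of that stretch.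

Now the shape of the path. The blind forecast that the path would run in one stage holds: along the path the bonds change in one stage.

We turn again to C7-N4 and C8-S2: 50% into the stretch of the path in which the bonds change, the electronic energy at B3LYP-D3(BJ)/def2-SVP in the gas phase stands at 10.6 kcal/mol above the minimum at the reactant end of the path; C7-N4 is 2.23 Å long (bond order 0.32), C8-S2 is 2.47 Å long (0.35). The path goes on beyond the point at 50% of that stretch: the energy there is still 36.0 kcal/mol above the minimum at the product end of the path. The step comes with a -25.4 kcal/mol reaction energy in electronic energy between the minima at the two ends of the path at B3LYP-D3(BJ)/def2-SVP in the gas phase. Oxidised sulfur needs a larger basis than def2-SVP. On the same geometries the more reliable ωB97M-V/def2-TZVP gives this step a reaction energy of -19.6 kcal/mol.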